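Take a look at the molecule on the board, `N#CC[C:1]([CH2:4][O:7][CH:8]=[CH2:6])=[CH2:3]`. What sits on the reacting atoms? C1 is the central carbon of an allyl unit, and it carries the cyanomethyl group. C3 is its bare methylene end, joined to C1 by a double bond. C4 is the other methylene, and it links C1 to O7. On the other side of O7 stands a vinyl group, C8 with its methylene end C6, and neither of these two atoms carries a substituent. So the one group on the six reacting atoms stands on C1, and the cyano group itself stands one carbon away from C1.

What has to happen? Read the change from left to right: `N#CC[C:1]([CH2:4][O:7][CH:8]=[CH2:6])=[CH2:3]>>N#CC[C:1](=[CH2:4])[CH2:3][CH2:6][CH:8]=[O:7]`. C6-C3 forms and O7-C4 breaks. C8-O7 rises to a double bond, and so does C4-C1. C6-C8 drops to a single bond, and so does C1-C3. The product, `[CH2:4]=[C:1](CC#N)[CH2:3][CH2:6][CH:8]=[O:7]`, has a carbonyl group at C8 and a double bond from C1 to C4.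

So where is the fork, if the bonds are identical? It lies in the shape of the ring of six reacting atoms at the transition state. One path goes by the name chair, the other by the name boat, and both start from the same reactant.

From the structures you would expect the two paths to differ in how the two three-atom fragments stack. In the chair the forecaster pictured the fragments staggered. The forecaster reasoned that in the boat the fragments would eclipse and that C1 and C8 would come close and repel. The forecaster argued that the cyanomethyl group on C1 would point away from the ring in either geometry. The cyano group was thought to act on both paths alike. The forecaster expected that the chair path would have the lower barrier. It reasoned that the gap could be named as one definite figure.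

Unless something else is named, an energy here is an electronic energy at ωB97M-V/def2-TZVP on geometries from B3LYP-D3(BJ)/def2-SVP in the gas phase, and a barrier is counted from the reactant at its lowest located minimum. The blind forecast that the chair path would have the lower barrier holds: the barrier in electronic energy above the reactant at its lowest located minimum at ωB97M-V/def2-TZVP//B3LYP-D3(BJ)/def2-SVP in the gas phase on the boat path, 37.2 kcal/mol, is higher than that on the chair path, 33.2 kcal/mol. On the size of the gap, the blind forecast of 6.0 kcal/mol for the gap by which the chair path would lie below the other, both barriers taken in electronic energy above the reactant at its lowest located minimum at ωB97M-V/def2-TZVP//B3LYP-D3(BJ)/def2-SVP in the gas phase, came out 2.0 kcal/mol too large, which counts as a hit.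

What stands between the two paths, then? In the calculation, the barrier in electronic energy above the reactant at its lowest located minimum at ωB97M-V/def2-TZVP//B3LYP-D3(BJ)/def2-SVP in the gas phase of the boat path lies 4.0 kcal/mol above that of the chair path. The chair path is favoured over the boat path, of the paths computed.

Now look inside the two transition states. Before you read how far each bond has come, one convention: bond orders are Wiberg bond orders in the IAO basis, at B3LYP-D3(BJ)/def2-SVP. Begin with the boat. Its saddle point shows 2.37 Å for C6-C3 and 1.93 Å for O7-C4 at the boat transition state, and O7-C4 is further along than C6-C3 at the boat transition state. Turn to the chair. Its saddle point shows 2.33 Å for C6-C3 and 1.90 Å for O7-C4 at the chair transition state, and at the chair transition state, O7-C4 is further along than C6-C3.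

Where does each saddle point sit on its path? The transition state is central in both paths. How does the forming bond compare between the two? C6-C3 at the boat transition state, 2.37 Å, is longer than that bond at the chair transition state, 2.33 Å. And the remaining measures of progress? The two paths are about the same in the O7-C4 distance, the mean share of their change in bond order that the two forming and breaking bonds have made and the synchronicity, all at the transition state.

What about the end of each path? The reaction energy in electronic energy between the separate, relaxed molecules of the two sides at ωB97M-V/def2-TZVP//B3LYP-D3(BJ)/def2-SVP in the gas phase on the chair path, -16.8 kcal/mol, and that on the boat path, -16.8 kcal/mol, are about the same.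

Finally, look at a second pair of barriers: the barrier in electronic energy above the reactant at its lowest located minimum at B3LYP-D3(BJ)/def2-SVP in the gas phase on the boat path, 31.9 kcal/mol, is higher than that on the chair path, 28.4 kcal/mol.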